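Which bonds between the labelled atoms are made and broken in `COC/[C:2]([CH-:3][N+:7]#[C:1]C)=[N:9]\C>>COC[c:2]1[cH:3][n:7][c:1](C)[n:9]1C`? As drawn, from left to right, this step is a ring closure of a C-imidoyl nitrile ylide to an imidazole. C1-N9 is the one bond made, and it closes the five-membered ring of the product; the step breaks none. The reactant is an open chain. At one end, C1 carries a methyl group and is triple-bonded to N7, which bears the formal positive charge. N7 is joined to C3, a carbon with one hydrogen that bears the formal negative charge. C3 is joined to C2, which carries the methoxymethyl group and is double-bonded to N9. At the other end of the chain, N9 carries a methyl group. The product bears no formal charge. In a drawing of the product with localised bonds, C2-N9 drops to a single bond, C3-C2 rises to a double bond, and C1-N7 drops from a triple to a double bond. Every barrier here is an electronic energy at B3LYP-D3(BJ)/def2-SVP; the zero of every barrier is the reactant at its lowest located minimum; the geometries are those optimised in the gas phase, and a solvent model enters by single-point energies on them. For this step the calculation gives a barrier of 1.5 kcal/mol in the gas phase and of 2.0 kcal/mol in a conductor-like polarizable continuum model of toluene: the change of medium shifts the barrier by +0.5 kcal/mol. Among the steps counted for the class, 64 in all, the shift of the barrier has +0.5 kcal/mol as its median and +0.2 kcal/mol to +0.8 kcal/mol as the span of eight in ten; this step is one of the counted; it lies within that span. For a further step that belongs to this class, the estimate of the barrier in the conductor-like model of toluene is the value in the gas phase plus 0.5 kcal/mol, the margin being 0.3 kcal/mol, the span's greatest distance from the median; that margin is on the change of medium alone; at 0.3 kcal/mol the margin is over half of the median's 0.5 kcal/mol: the rule says which way the barrier shifts rather than how far. Put to this step, the rule gives 1.5 kcal/mol plus 0.5 kcal/mol, or 2.0 kcal/mol: to the tenth the barrier computed in the conductor-like model of toluene; without the 0.5 kcal/mol of the rule the gap is 0.5 kcal/mol.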